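In `[CH2:6]=[S+:1][O-:5].c1coc([C:8]#[CH:3])n1>>c1coc([C:8]2=[CH:3][O:5][S:1][CH2:6]2)n1`, two bonds have to be made, C6-C8 and O5-C3, and no bond is drawn as broken. C6 is the methylene end of the first molecule, joined to S1 by a double bond; O5 bears the negative formal charge and S1 the positive one. C8 and C3 are the two ends of the triple bond: C8 bears the oxazole ring and C3 bears a hydrogen. C6-S1 drops to a single bond. C8-C3, drawn triple in the alkyne, stands as a double bond in the product. The new ring of the product runs through C8, C3, O5, S1 and C6, five atoms in all, with the oxazole ring attached at C8. As drawn, from left to right, this step is a 1,3-dipolar cycloaddition of a sulfine (a thiocarbonyl oxide) to an alkyne.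

The saddle point and the minima on both sides were optimised at B3LYP-D3(BJ)/def2-SVP, and at the saddle point the reacting atoms form a ring of five atoms. Every other level here is a single point on those optimised structures. How high is the barrier to this ring closure at each level, and how far does the number differ from level to level? What does the reaction energy come to at each of them? The level is B3LYP-D3(BJ)/def2-SVP in the gas phase and the energies are given in electronic energy, unless something else is named; a barrier is counted from the separated molecules. For the optimised structures themselves, the calculation gives an 8.6 kcal/mol barrier in electronic energy above the separated molecules at B3LYP-D3(BJ)/def2-SVP in the gas phase.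

The first of the other levels yields an 11.3 kcal/mol barrier in electronic energy above the separated molecules at M06-2X/6-31G(d)//B3LYP-D3(BJ)/def2-SVP in the gas phase. Changing the basis set alone leads to a 12.9 kcal/mol barrier in electronic energy above the separated molecules at M06-2X/6-311+G(d,p)//B3LYP-D3(BJ)/def2-SVP in the gas phase. A second set of single points opens with a 13.1 kcal/mol barrier in electronic energy above the separated molecules at ωB97X-D/def2-SVP//B3LYP-D3(BJ)/def2-SVP in the gas phase. Its next member yields a 15.4 kcal/mol barrier in electronic energy above the separated molecules at ωB97X-D/6-311+G(d,p)//B3LYP-D3(BJ)/def2-SVP in the gas phase. The last of the set carries a 20.9 kcal/mol barrier in electronic energy above the separated molecules at ωB97X-D/def2-TZVP//B3LYP-D3(BJ)/def2-SVP in the gas phase.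

Now the reaction energy of the whole step, taken in the same order. The optimised structures give a reaction energy in electronic energy between the separate, relaxed molecules of the two sides at B3LYP-D3(BJ)/def2-SVP in the gas phase that comes to -72.2 kcal/mol. The opening single point has a reaction energy in electronic energy between the separate, relaxed molecules of the two sides at M06-2X/6-31G(d)//B3LYP-D3(BJ)/def2-SVP in the gas phase that comes to -76.1 kcal/mol. Its partner has a reaction energy in electronic energy between the separate, relaxed molecules of the two sides at M06-2X/6-311+G(d,p)//B3LYP-D3(BJ)/def2-SVP in the gas phase that comes to -69.9 kcal/mol. The second set begins with a reaction energy in electronic energy between the separate, relaxed molecules of the two sides at ωB97X-D/def2-SVP//B3LYP-D3(BJ)/def2-SVP in the gas phase that comes to -76.4 kcal/mol. Then comes a reaction energy in electronic energy between the separate, relaxed molecules of the two sides at ωB97X-D/6-311+G(d,p)//B3LYP-D3(BJ)/def2-SVP in the gas phase that comes to -67.7 kcal/mol. The set closes with a reaction energy in electronic energy between the separate, relaxed molecules of the two sides at ωB97X-D/def2-TZVP//B3LYP-D3(BJ)/def2-SVP in the gas phase that comes to -57.4 kcal/mol.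

Each barrier can now be set against the one from the optimised structures. In the order used above, going from B3LYP-D3(BJ)/def2-SVP to M06-2X/6-31G(d)//B3LYP-D3(BJ)/def2-SVP, in electronic energy in the gas phase, raises the barrier, counted from the separated molecules, by 2.7 kcal/mol. Next in that order, going from B3LYP-D3(BJ)/def2-SVP to M06-2X/6-311+G(d,p)//B3LYP-D3(BJ)/def2-SVP, in electronic energy in the gas phase, raises the barrier, counted from the separated molecules, by 4.3 kcal/mol. Turning to the second set of single points, going from B3LYP-D3(BJ)/def2-SVP to ωB97X-D/def2-SVP//B3LYP-D3(BJ)/def2-SVP, in electronic energy in the gas phase, raises the barrier, counted from the separated molecules, by 4.5 kcal/mol. For its next member, going from B3LYP-D3(BJ)/def2-SVP to ωB97X-D/6-311+G(d,p)//B3LYP-D3(BJ)/def2-SVP, in electronic energy in the gas phase, raises the barrier, counted from the separated molecules, by 6.8 kcal/mol. At the end of the order, going from B3LYP-D3(BJ)/def2-SVP to ωB97X-D/def2-TZVP//B3LYP-D3(BJ)/def2-SVP, in electronic energy in the gas phase, raises the barrier, counted from the separated molecules, by 12.3 kcal/mol.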